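Start from the drawing: `CC[C:9]1=[CH:1][CH2:3][S:2](=O)(=O)[C@@H:6]1C>>CC/[C:9]([CH:1]=[CH2:3])=[CH:6]\C.O=[S:2]=O`. C9 carries an ethyl group, C6 carries a methyl group and one hydrogen, C1 carries one hydrogen, and C3 is a methylene group between C1 and the sulfur. S2 holds two oxygens and is bonded to C3 and C6. C9, C1, C3, S2 and C6 make a five-membered ring, with C1-C9 drawn as its double bond.

Reading left to right, C3-S2 breaks and C6-S2 breaks. S2 leaves with its two oxygens as `O=S=O`. C3-C1 rises to a double bond, C9-C6 rises to a double bond, and C1-C9 drops to a single bond. What stays behind is the open chain `[CH2:3]=[CH:1]/[C:9](=[CH:6]/C)CC`, with the ethyl group on C9 and the methyl group on C6.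

The step drawn here, read from left to right, is a cheletropic loss of sulfur dioxide from a 3-sulfolene to a diene.

The saddle point and the minima on both sides were optimised at B3LYP-D3(BJ)/def2-SVP. Every other level in these notes is a single point on those geometries. How high is the barrier, what is the reaction energy, and how far do the numbers differ from level to level?

Energies are given in electronic energy at B3LYP-D3(BJ)/def2-SVP in the gas phase, unless something else is named, and a barrier is counted from the reactant at its lowest located minimum. The calculation gives a barrier of 19.6 kcal/mol in electronic energy above the reactant at its lowest located minimum at B3LYP-D3(BJ)/def2-SVP in the gas phase. For the whole step I note a reaction energy of 10.7 kcal/mol in electronic energy between the separate, relaxed molecules of the two sides at B3LYP-D3(BJ)/def2-SVP in the gas phase.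

Now keep the structures and change the level. What does B3LYP/6-31G(d) give for this saddle point? On the same geometries it comes to a barrier of 23.0 kcal/mol in electronic energy above the reactant at its lowest located minimum at B3LYP/6-31G(d)//B3LYP-D3(BJ)/def2-SVP in the gas phase. For the whole step it gives a reaction energy of 6.5 kcal/mol in electronic energy between the separate, relaxed molecules of the two sides at B3LYP/6-31G(d)//B3LYP-D3(BJ)/def2-SVP in the gas phase. In electronic energy in the gas phase, the change from B3LYP-D3(BJ)/def2-SVP to B3LYP/6-31G(d)//B3LYP-D3(BJ)/def2-SVP raises the barrier, counted from the reactant at its lowest located minimum, by 3.4 kcal/mol.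

Next I take PBE0-D3(BJ)/def2-SVP, a different functional with the basis set of the optimisation. Here the saddle point carries a barrier of 26.9 kcal/mol in electronic energy above the reactant at its lowest located minimum at PBE0-D3(BJ)/def2-SVP//B3LYP-D3(BJ)/def2-SVP in the gas phase. The two sides of the step are separated by a reaction energy of 22.0 kcal/mol in electronic energy between the separate, relaxed molecules of the two sides at PBE0-D3(BJ)/def2-SVP//B3LYP-D3(BJ)/def2-SVP in the gas phase. In electronic energy in the gas phase, the change from B3LYP-D3(BJ)/def2-SVP to PBE0-D3(BJ)/def2-SVP//B3LYP-D3(BJ)/def2-SVP raises the barrier, counted from the reactant at its lowest located minimum, by 7.4 kcal/mol.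

Last comes a level where functional and basis set both differ from those of the optimisation. The saddle point now carries a barrier of 31.6 kcal/mol in electronic energy above the reactant at its lowest located minimum at M06-2X/def2-TZVP//B3LYP-D3(BJ)/def2-SVP in the gas phase. For the whole step the calculation has a reaction energy of 19.3 kcal/mol in electronic energy between the separate, relaxed molecules of the two sides at M06-2X/def2-TZVP//B3LYP-D3(BJ)/def2-SVP in the gas phase. In electronic energy in the gas phase, the change from B3LYP-D3(BJ)/def2-SVP to M06-2X/def2-TZVP//B3LYP-D3(BJ)/def2-SVP raises the barrier, counted from the reactant at its lowest located minimum, by 12.1 kcal/mol.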